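I start from what the forecaster could see: two drawn molecules, the list of bonds that change, the method and the medium. It saw no energy, no length, no bond order. Let me stand in the same place.

The reaction is `C[CH:9]=[N+:6]=[N-:7].NC(=O)[CH:5]=[CH2:3]>>C[C@@H:9]1[N:6]=[N:7][C@@H:5](C(N)=O)[CH2:3]1`. To fix names, partner A is `C[CH:9]=[N+:6]=[N-:7]`, which bears N6, N7 and C9, and partner B is `[CH2:3]=[CH:5]C(N)=O`, which bears C3 and C5. C9 bears a methyl group and a hydrogen. C5 bears the amide group, and C3 is a methylene end. In the product a five-membered ring is drawn. C9-C3 forms. N7-C5 forms. Those are the two new bonds, and the reacting atoms at the saddle point make a ring of five.

Now the forecast, step by step. The forecaster pictured one step in which both new bonds would be made unevenly. It reasoned that partner A would be the electron-rich side and partner B the electron-poor one. The forecaster argued that the main orbital interaction should join the carbon end of the diazo group to the unsubstituted alkene carbon. The carbon-carbon contact was therefore expected to be the tighter of the two, and the nitrogen-carbon contact was expected to stay clearly longer. The forecaster thought that the methyl group would change the barrier only slightly. It reasoned that bringing two molecules together would cost entropy, so the free-energy barrier should sit well over the electronic one. The forecaster assumed a strongly exothermic ring closure and still long new bonds, so the saddle point should look like the reactants.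

That is the forecast. Now I go to the computed geometry and take one bond at a time.

The carbon-carbon contact is my starting point. The optimised saddle point has a C9-C3 distance of 2.17 Å at the transition state. For this bond, the forecast of 2.25 Å for C9-C3 is 0.08 Å longer than the calculated value and counts as a hit. For scale, the finished ring shows a C9-C3 distance of 1.54 Å at the product end of the path.

Then the nitrogen-carbon contact. Here I find an N7-C5 distance of 2.46 Å at the transition state. The forecast of 2.65 Å for N7-C5 is 0.19 Å longer than the calculated value. The closed ring has an N7-C5 distance of 1.49 Å at the product end of the path.

Lengths are one measure. How far have the bonds come? I need a convention: by bond order is meant the Wiberg bond order in the IAO basis, by charge the IAO charge, at B3LYP-D3(BJ)/def2-SVP. With that fixed, C9-C3 has made 37% of its change in bond order at the transition state, and N7-C5 has made 22% of its change in bond order. As a summary of both, the two forming bonds have made 29% of their change in bond order on average. On the position of the saddle point along the path, the blind forecast that the transition state would be early holds: this is an early transition state.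

Where does the charge go? In the calculation partner A has given up 0.16 e of charge at the transition state. The orbital side of the same question: the gap from the HOMO of partner A to the LUMO of partner B at B3LYP-D3(BJ)/def2-SVP, 4.7 eV, is smaller than the gap from the HOMO of partner B to the LUMO of partner A at B3LYP-D3(BJ)/def2-SVP, 5.7 eV.

Now the energies. A convention comes before them: energies are given in free energy (harmonic, 1 atm) at ωB97M-V/def2-TZVP//B3LYP-D3(BJ)/def2-SVP in the gas phase, unless something else is named, and a barrier is counted from the separated molecules. What does it cost to bend each partner? I note that the electronic distortion energy of partner B at B3LYP-D3(BJ)/def2-SVP in the gas phase, 5.6 kcal/mol, is smaller than that of partner A, 14.4 kcal/mol. Against that cost stands an electronic interaction energy of -16.0 kcal/mol between the two distorted partners at the transition state at B3LYP-D3(BJ)/def2-SVP in the gas phase. The electronic result is a 3.9 kcal/mol barrier in electronic energy above the separated molecules at B3LYP-D3(BJ)/def2-SVP in the gas phase. The ring closure ends with a reaction energy in free energy (harmonic, 1 atm) between the separate, relaxed molecules of the two sides at ωB97M-V/def2-TZVP//B3LYP-D3(BJ)/def2-SVP in the gas phase that comes to -24.6 kcal/mol.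

How high is the climb in free energy? The calculation gives a 21.3 kcal/mol barrier in free energy (harmonic, 1 atm) above the separated molecules at ωB97M-V/def2-TZVP//B3LYP-D3(BJ)/def2-SVP in the gas phase. Regarding that height, the blind forecast of 22.0 kcal/mol for the barrier in free energy (harmonic, 1 atm) above the separated molecules at ωB97M-V/def2-TZVP//B3LYP-D3(BJ)/def2-SVP in the gas phase lies 0.7 kcal/mol over the calculated value and counts as a hit.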